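`COC(=O)[N-:6]/[N+:4](C)=[N:1]/C.C[CH:3]=[CH2:7]>>COC(=O)[N:6]1[N:4](C)[N:1](C)[C@H:3](C)[CH2:7]1`

`COC(=O)[N-:6]/[N+:4](C)=[N:1]/C.COC(=O)[CH:3]=[CH2:7]>>COC(=O)[N:6]1[N:4](C)[N:1](C)[C@H:3](C(=O)OC)[CH2:7]1`

Each of the two reactions drawn here, read from left to right, is a 1,3-dipolar cycloaddition of an azimine to an alkene.

The azimine is the same in both reactions: an open chain of three nitrogen atoms. Its end atom N6 carries a methoxycarbonyl group and the formal negative charge; its middle atom N4 carries a methyl group and the formal positive charge; its other end atom N1 carries a methyl group and is drawn double-bonded to N4. The bond changes are also shared. N1-C3 forms and N6-C7 forms, each a new single bond between an end of the azimine and an alkene carbon. N1-N4 drops to a single bond, and C3-C7 drops to a single bond. No bond is drawn as breaking outright, and two molecules become one. C7 is an unsubstituted methylene end in both alkenes. The one group that is changed sits on C3, an atom that gains a bond: the methyl member has a methyl group there, on the alkene propene, and the methoxycarbonyl member has a methoxycarbonyl group there, on the alkene methyl acrylate. This group is attached directly to a reacting atom, and none of its own bonds changes as drawn. Each product is a neutral saturated ring of five atoms, three nitrogen and two carbon. The ring order is N6, N4, N1, C3, C7, with C7 bonded back to N6, and C3 is a stereocentre that holds the changed group.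

The barriers are given in electronic energy, in the gas phase; no structure is optimised anew for either level: the geometries are those of B3LYP-D3(BJ)/def2-SVP; gaps of 1.0 kcal/mol or less are left uncalled; a barrier means, for both members, the height above the separated molecules. The members are compared by their endo transition states, and the exo ones are left out.

At M06-2X/def2-TZVP, the methyl member has a barrier of 14.3 kcal/mol and the methoxycarbonyl member one of 2.6 kcal/mol; the methoxycarbonyl member's is the lower by 11.7 kcal/mol.

The barriers at ωB97M-V/def2-TZVP are 14.2 kcal/mol for the methyl member and 2.6 kcal/mol for the methoxycarbonyl member; between the two lies a gap of 11.6 kcal/mol, the methoxycarbonyl member being the lower.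

Between M06-2X/def2-TZVP and ωB97M-V/def2-TZVP the two barriers move by -0.1 kcal/mol (the methyl member) and 0.0 kcal/mol (the methoxycarbonyl member); taken as the methoxycarbonyl member's barrier less the methyl member's, the gap is -11.7 kcal/mol at M06-2X/def2-TZVP and -11.6 kcal/mol at ωB97M-V/def2-TZVP, a move of 0.1 kcal/mol.

With 210 pairs of 168 reactions of this class counted, the median size of a barrier's move is 0.5 kcal/mol, that of a gap's move 0.2 kcal/mol; 0.5 kcal/mol or less is the move of eight gaps in ten; 139 of the pairs have a gap that is called at M06-2X/def2-TZVP: at ωB97M-V/def2-TZVP the order is kept in 128 of these, turned round in none and too close to call in 11; the class's count takes in this pair too.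

With a further pair of the class in view, the gap at M06-2X/def2-TZVP stands for the gap at ωB97M-V/def2-TZVP, give or take 0.5 kcal/mol in eight cases of ten; the barriers themselves move at least twice as far: 0.5 kcal/mol in the median against 0.2 kcal/mol; these numbers leave aside how near either level comes to the truth.

The gap of this pair moves by 0.1 kcal/mol, which lies within the 0.5 kcal/mol that covers eight cases of ten; the order of the two holds, with the methoxycarbonyl member the lower at M06-2X/def2-TZVP as at ωB97M-V/def2-TZVP.

How often such an estimate holds was counted on some computed cases of the class; for further cases it may hold less often.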